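How high is the barrier of the step `CC[C:8]#[N+:2][N-:6]C.CCO[C:4]#[CH:1]>>CCO[c:4]1[c:8](CC)[n:2][n:6](C)[cH:1]1`, and what does its transition state look like?

On seeing the structures the forecaster reasoned that the ethoxy group would push electron density onto C1 and leave C4 relatively poor in it. The step drawn here, read from left to right, is a 1,3-dipolar cycloaddition of a nitrile imine to an alkyne. Partner A is `CC[C:8]#[N+:2][N-:6]C`, which bears N2, N6 and C8, and partner B is `[CH:1]#[C:4]OCC`, which bears C1 and C4. In the drawing, C8 carries the ethyl group, N6 carries the methyl group, C4 carries the ethoxy group and C1 carries a hydrogen. C8 is joined to N2 by a triple bond and C4 to C1 by a triple bond. Two bonds must form, C8-C4 and N6-C1, and these join the two partners into one ring. In the product, N2 carries no group and stands between C8 and N6, while C1 and C4 stand side by side. The ethyl group stays on C8 and the ethoxy group on C4, so the drawing fixes which end of partner A meets which end of partner B.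

The forecaster judged N6 to be the nucleophilic end of partner A and C8 to be its electrophilic end. Since C1 should be the electron-rich end of partner B, the better matched pair was expected to be C8 with C4, but this was a mistake, as an electrophilic C8 would match the electron-rich C1 and not the electron-poor C4. The forecaster expected C8-C4 to be the shorter of the two contacts at the transition state and N6-C1 the longer. Partner A would have to bend out of its linear shape, and this should cost energy. The ethoxy group should activate partner B, and the forecaster, still taking C8 and C4 as a match, concluded that the barrier above the complex would be typical of an electronically matched pair. The forecaster expected a strongly exothermic step since a pyrazole would form, and it inferred that the transition state would lie early with both forming bonds still long relative to their final values.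

Turning to the geometry, the optimised structure has a C8-C4 distance of 2.29 Å at the transition state. The forecast of 2.15 Å for C8-C4 proved 0.14 Å too short, which counts as a hit. At the nitrogen end the same structure has an N6-C1 distance of 2.56 Å. The forecast of 2.55 Å for N6-C1 proved 0.01 Å too short, which counts as a hit. For comparison, the path ends with a C8-C4 distance of 1.42 Å at the product end of the path and an N6-C1 distance of 1.37 Å.

The bond orders are of Wiberg's kind, in the IAO basis and the charges are IAO charges, at B3LYP-D3(BJ)/def2-SVP. The saddle point shows a bond order of 0.21 for C8-C4 at the transition state and a bond order of 0.17 for N6-C1. The two triple bonds of the drawing stand at a bond order of 2.10 for C8-N2 and a bond order of 2.55 for C4-C1. In terms of progress, C8-C4 stands at 17% of its change in bond order, and N6-C1 stands at 13% of its change in bond order. The two forming bonds have made 15% of their change in bond order on average. The blind forecast that the transition state would be early holds: the saddle point is early. Along the path the bonds change in one stage.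

In the frontier orbitals the calculation places the HOMO of partner A at -5.7 eV at B3LYP-D3(BJ)/def2-SVP and the LUMO of partner A at -0.2 eV at B3LYP-D3(BJ)/def2-SVP. For the other molecule it places the HOMO of partner B at -6.5 eV at B3LYP-D3(BJ)/def2-SVP and the LUMO of partner B at 1.3 eV at B3LYP-D3(BJ)/def2-SVP. The gap from the HOMO of partner A to the LUMO of partner B at B3LYP-D3(BJ)/def2-SVP, 7.0 eV, is larger than the gap from the HOMO of partner B to the LUMO of partner A at B3LYP-D3(BJ)/def2-SVP, 6.3 eV. On charge, partner A has given up 0.09 e of charge at the transition state, and partner B has taken up 0.09 e of charge at the transition state.

Energies come next. What follows is electronic energy at ωB97M-V/def2-TZVP on geometries from B3LYP-D3(BJ)/def2-SVP in the gas phase, with each barrier counted from the complex of the two partners, wherever nothing else is named. Over the whole step the calculation reaches a reaction energy of -110.3 kcal/mol between the minima at the two ends of the path, in electronic energy at ωB97M-V/def2-TZVP//B3LYP-D3(BJ)/def2-SVP in the gas phase. How high is the climb to the saddle point? With the saddle point and the minima on both sides kept as optimised at B3LYP-D3(BJ)/def2-SVP, the barrier in electronic energy above the complex of the two partners in the gas phase comes to 10.5 kcal/mol at B3LYP-D3(BJ)/def2-SVP, 10.9 kcal/mol at B3LYP/6-31G(d), 13.2 kcal/mol at M06-2X/def2-TZVP, 12.8 kcal/mol at ωB97X-D/def2-SVP and 12.0 kcal/mol at ωB97M-V/def2-TZVP. The blind forecast of 9.0 kcal/mol for the barrier in electronic energy above the complex of the two partners at ωB97M-V/def2-TZVP//B3LYP-D3(BJ)/def2-SVP in the gas phase proved 3.0 kcal/mol too low.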